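Start with what the forecaster could see, and what it could not. It had the two structures, the list of bonds that change, and the question; it had no number from any calculation. You are in the same position for the moment, so look at the reactant, `C/[N:1]=[C:3](\O)[NH:4][CH:6]=O`. The central carbon C3 bears a hydroxyl group and two nitrogens. N1 bears the methyl group and is drawn with a double bond to C3. N4 bears a hydrogen and the formyl carbon C6. Now look at the product, `[H]/[N:4]=[C:3](\O)[N:1](C)[CH:6]=O`. The formyl group has moved across: C6-N1 forms and N4-C6 breaks. The reacting atoms N1, C3, N4 and C6 make a ring of four atoms at the transition state.

What did the forecaster make of that? The forecaster pictured the lone pair of N1 attacking the formyl carbon. It reasoned that C6 would have to become roughly tetrahedral while bound to both nitrogens at once. The forecaster judged the geometric constraint of the small ring to be the main cost, and it expected the barrier to follow from that. The forecaster thought that reactant and product differ only in which nitrogen bears the methyl group. It reasoned that the transition state should therefore be nearly symmetric and central. Both changing bonds were expected to be stretched, with the forming bond expected to be the longer of the two by a small margin.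

Now to the optimised saddle point. How long is the new bond there? The structure has C6-N1 measuring 1.71 Å at the transition state. On that distance, the forecast of 1.95 Å for C6-N1 came out 0.24 Å too long. And the bond that is given up? It starts with N4-C6 measuring 1.38 Å at the reactant end of the path, and the saddle point shows N4-C6 measuring 1.74 Å at the transition state. The forecast of 1.90 Å for N4-C6 came out 0.16 Å too long. Set side by side, C6-N1 at the transition state, 1.71 Å, and N4-C6, 1.74 Å, are about the same.

How far has each bond come? You need a convention before you can ask: the charges are IAO charges and the bond orders are of Wiberg's kind, in the IAO basis, at B3LYP-D3(BJ)/def2-SVP. With it, C6-N1 stands at 47% of its change in bond order at the transition state, and N4-C6 stands at 52% of its change in bond order. Over both, the two forming and breaking bonds have made 49% of their change in bond order on average, and the calculation attaches a synchronicity of 0.95 at the transition state. The two bonds to C3 take part as well, with an N4-C3 bond order of 1.40 at the transition state and a C3-N1 bond order of 1.36. Where on the path does the saddle point lie, then? Here the blind forecast that the transition state would be central holds: the transition state is central.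

Do the nitrogens exchange charge along the way? N4 goes from a charge of -0.32 e on N4 at the reactant end of the path to a charge of -0.44 e on N4 at the transition state. N1 goes from a charge of -0.39 e on N1 at the reactant end of the path to a charge of -0.28 e on N1 at the transition state.

That leaves the energies, and again a convention comes ahead of them: energies are given in electronic energy at M06-2X/def2-TZVP//B3LYP-D3(BJ)/def2-SVP in the gas phase, unless something else is named, and a barrier is counted from the minimum at the reactant end of the path. Between the two ends the calculation finds a -7.7 kcal/mol reaction energy in electronic energy between the minima at the two ends of the path at M06-2X/def2-TZVP//B3LYP-D3(BJ)/def2-SVP in the gas phase. How high is the climb? The formyl shift has a barrier in electronic energy above the minimum at the reactant end of the path at M06-2X/def2-TZVP//B3LYP-D3(BJ)/def2-SVP in the gas phase that comes to 41.4 kcal/mol. As for the height, the blind forecast of 32.0 kcal/mol for the barrier in electronic energy above the minimum at the reactant end of the path at M06-2X/def2-TZVP//B3LYP-D3(BJ)/def2-SVP in the gas phase came out 9.4 kcal/mol too low.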